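`Cl[C:6]#[N+:4][O-:9].CC(=O)/[CH:7]=[CH:5]/C(C)C`

Both reactions start from the same chlorinated nitrile oxide, `Cl[C:6]#[N+:4][O-:9]`, in which C6 carries the chlorine and is joined to N4, and O9 carries the formal negative charge. The partner is an alkene with C5 and C7 joined by a double bond as drawn, and with an acetyl group on C7. In `CC(=O)/[CH:7]=[CH:5]/C(C)C` the group on C5 is isopropyl; in `CC(=O)/[CH:7]=[CH:5]/C(F)(F)F` it is trifluoromethyl. The two partners differ in this group alone.

Reading across the labelled structures, C6-C5 forms and O9-C7 forms, so a ring of five atoms closes, and C5-C7 drops to a single bond while C6-N4 drops from a triple to a double bond. The varied group therefore sits directly on a reacting atom, one that gains a bond, while the acetyl group sits on the neighbouring reacting atom.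

Two kinds of question are open. What does the exchange of the group on C5 do to the barrier? And what does it do at the transition state, to the bond at C5, to the bond at C7, and to the evenness with which the two develop?

What follows is electronic energy at ωB97M-V/def2-TZVP on geometries from B3LYP-D3(BJ)/def2-SVP in the gas phase wherever nothing else is named, with each barrier counted from the separated molecules. For the pair at hand, from the isopropyl member to the trifluoromethyl member the barrier in electronic energy above the separated molecules at ωB97M-V/def2-TZVP//B3LYP-D3(BJ)/def2-SVP in the gas phase goes down by 1.1 kcal/mol, from 6.0 kcal/mol to 4.9 kcal/mol.

Now the transition state of each member. In what comes next, the bond orders are of Wiberg's kind, in the IAO basis, at B3LYP-D3(BJ)/def2-SVP. Where on the path does the saddle point stand in each case? The transition state is early in both members. The bond to ask about now is C6-C5, the new bond at the carbon that carries the varied group. Next comes O9-C7, the new bond at the carbon with the acetyl group. How much of its change in bond order has each made, and what of the mean over the two? The two members are about the same in the mean share of their change in bond order that the two forming bonds have made, the share of its change in bond order that C6-C5 has made and the share of its change in bond order that O9-C7 has made, all at the transition state.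

The comparison then turns to how evenly the bonds change between the two members. The synchronicity at the transition state of the trifluoromethyl member, 0.85, is larger than that at the transition state of the isopropyl member, 0.77.

Where does the step end? The end points are the rings `CC(=O)[C@H]1ON=C(Cl)[C@@H]1C(C)C` and `CC(=O)[C@H]1ON=C(Cl)[C@@H]1C(F)(F)F`, and the reaction energy in electronic energy between the separate, relaxed molecules of the two sides at ωB97M-V/def2-TZVP//B3LYP-D3(BJ)/def2-SVP in the gas phase for the trifluoromethyl member, -59.5 kcal/mol, is higher than that for the isopropyl member, -60.6 kcal/mol.

One further comparison stays with the method that produced the geometries. The barrier in electronic energy above the separated molecules at B3LYP-D3(BJ)/def2-SVP in the gas phase for the isopropyl member, 0.6 kcal/mol, and that for the trifluoromethyl member, -0.3 kcal/mol, are about the same.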